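`C[C:5](=[CH2:2])[CH-:8][N+:7](c1ccc(C#N)cc1)=[CH2:9]>>C[C:5]1=[CH:8][N:7](c2ccc(C#N)cc2)[CH2:9][CH2:2]1`

`C[C:5](=[CH2:2])[CH-:8][N+:7](c1ccccc1F)=[CH2:9]>>C[C:5]1=[CH:8][N:7](c2ccccc2F)[CH2:9][CH2:2]1`

As drawn, from left to right, either reaction is a 1,5-electrocyclisation of a C-vinyl azomethine ylide.

Same in the 4-cyanophenyl member and the 2-fluorophenyl member: a chain of five atoms, C2, C5, C8, N7, C9, with a methyl group on C5. Each reactant is overall neutral but carries two formal charges, plus on N7 and minus on C8. C2 is a methylene end double-bonded to C5, and C9 is a methylene end double-bonded to N7. Bond changes, once for both: C9-C2 forms, joining the two ends of the chain. No bond breaks outright. C5-C2 drops to a single bond, N7-C9 drops to a single bond, and C8-C5 rises to a double bond. The one group that differs is the aryl ring on N7. N7 gains no new bond itself, but it stands right next to C9, which does. The difference lies further off, out on that ring: the 4-cyanophenyl member has a cyano group on the ring carbon opposite the one bonded to N7, and the 2-fluorophenyl member has a fluorine on the ring carbon adjacent to it. Each product is an uncharged five-membered ring, running N7, C9, C2, C5, C8, with the methyl group on C5 and the aryl ring on N7.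

The barriers are told at B3LYP-D3(BJ)/def2-SVP, in the gas phase, all of them; at 1.0 kcal/mol or less a gap counts as too close to call; one set of geometries, from B3LYP-D3(BJ)/def2-SVP, serves both kinds of energy, and the harmonic frequencies come from there too; for either member a barrier is the height above the reactant at its lowest located minimum; a free energy here means 298.15 K and an ideal gas at 1 atm for every molecule.

The barriers in electronic energy are 7.4 kcal/mol for the 4-cyanophenyl member and 8.1 kcal/mol for the 2-fluorophenyl member: 0.7 kcal/mol apart, and so too close to call.

The 4-cyanophenyl member comes to a barrier of 8.2 kcal/mol in free energy, the 2-fluorophenyl member to one of 9.3 kcal/mol, a gap of 1.1 kcal/mol with the 4-cyanophenyl member as the lower.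

Between electronic energy and free energy the two barriers move by +0.8 kcal/mol (the 4-cyanophenyl member) and +1.2 kcal/mol (the 2-fluorophenyl member); the 2-fluorophenyl member's barrier less the 4-cyanophenyl member's makes a gap of +0.7 kcal/mol before the change and of +1.1 kcal/mol after, a move of 0.4 kcal/mol.

Over 123 counted pairs, made of 79 reactions of this class, a single barrier moves by a median of 0.3 kcal/mol, the gap of a pair by a median of 0.3 kcal/mol, signs left aside; eight of ten gaps keep within 0.6 kcal/mol; the order that is called in electronic energy, in 61 pairs, stands in free energy in 58, is turned round in none and is too close to call in 3; this pair is one of those counted.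

When a further pair of the class is taken up, the estimate of the gap in free energy is the gap in electronic energy, to within 0.6 kcal/mol in eight cases of ten; a single barrier moves no further here than a gap: 0.3 kcal/mol in the median against 0.3 kcal/mol; how true the harmonic treatment is lies outside these numbers.

Here the gap moves by 0.4 kcal/mol and so lies within the 0.6 kcal/mol that eight of ten keep; and an order that cannot be called in electronic energy is called in free energy: the lower barrier is the 4-cyanophenyl member's.

How often such an estimate holds was counted on some computed cases of the class; for further cases it may hold less often.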